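The forecaster thought of the short tether before anything else. We write the step on the board so that all of us can read it: `c1coc(/[CH:3]=[CH:5]/COC/[CH:1]=[CH:7]/[CH:6]=[CH2:9])n1>>c1coc([C@@H:3]2[CH2:9][CH:6]=[CH:7][C@H:1]3COC[C@H:5]32)n1`. As drawn, from left to right, this step is an intramolecular Diels-Alder reaction.

Let us walk along the chain of the reactant. At one end stands the oxazole ring, attached at C3. C3 shares a double bond with C5, and C5 carries a methylene group that leads through the ether oxygen and a second methylene group to C1. C1 and C7 share a double bond, C7 is singly bonded to C6, and C6 and C9 share the second double bond of that pair, with C9 as the methylene end. Two bonds form, C9-C3 and C1-C5. In the drawn product C6-C7 rises to a double bond, while C9-C6, C7-C1 and C3-C5 each drop to a single bond. The drawn product has a six-membered carbon ring and a five-membered ring containing the ether oxygen, and the two rings share a carbon-carbon bond.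

We can retrace at the board what came next in the forecast. The forecaster reasoned that the three-atom linker kept C1 and C5 close, so C1-C5 should be the shorter of the two new contacts. It reasoned that the oxazole ring on C3 would conjugate with a partial radical or charge developing there, and that this would delay bond formation at C3. The forecaster expected C9-C3 to be the longer contact at the transition state, and it guessed a definite length for each. The forecaster judged that electronic acceleration would be limited. It reasoned that a tethered reaction would escape the translational entropy penalty of a two-molecule encounter, and that the tether would still have to freeze into a ring-forming shape. The forecaster concluded with one figure for the free energy barrier. It pictured both new bonds partly formed at the saddle point and concluded that the transition state would be central.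

Now we go to the calculation and take the contacts one at a time. The saddle point it locates is cis. The optimised structure has C1-C5 at 2.15 Å at the transition state. The forecast of 2.15 Å for C1-C5 came out exactly right, which counts as a hit. Across the other gap, from the methylene end to the carbon bearing the oxazole ring, we find C9-C3 at 2.34 Å. The forecast of 2.40 Å for C9-C3 came out 0.06 Å too long, which counts as a hit. For scale, we write beside them C1-C5 at 1.55 Å at the product end of the path and C9-C3 at 1.54 Å.

Lengths are one ruler, and we want a second one. Bond orders are Wiberg bond orders in the IAO basis and charges are IAO charges, at B3LYP-D3(BJ)/def2-SVP. On the two forming bonds the saddle point shows a bond order of 0.40 for C1-C5 at the transition state and a bond order of 0.32 for C9-C3. Along the old four-carbon stretch we read a bond order of 1.39 for C6-C7, a bond order of 1.53 for C9-C6 and a bond order of 1.44 for C7-C1. On the side of the oxazole ring we find a bond order of 1.42 for C3-C5. How far have the two forming bonds come? C1-C5 has made 40% of its change in bond order, and C9-C3 has made 32% of its change in bond order. On average the two forming bonds stand at 36% of their change in bond order. Along the path the bonds change in one stage. As for the look of the saddle point, the blind forecast that the transition state would be central does not hold: this is an early transition state.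

The energies remain, and we begin by fixing what our numbers mean. Unless something else is named, an energy here is a free energy (harmonic, 1 M) at PBE0-D3(BJ)/def2-SVP on geometries from B3LYP-D3(BJ)/def2-SVP in the gas phase and a barrier is counted from the minimum at the reactant end of the path. Across the whole step the calculation gives a reaction energy of -40.1 kcal/mol at PBE0-D3(BJ)/def2-SVP//B3LYP-D3(BJ)/def2-SVP in the gas phase, in free energy (harmonic, 1 M), between the minima at the two ends of the path. Does a surrounding medium move the climb? Going from the gas phase to the SMD (solvation model based on density) continuum model of toluene at B3LYP-D3(BJ)/def2-SVP, in electronic energy, moves the barrier, counted from the reactant at its lowest located minimum, by 0.5 kcal/mol: the two values count as about the same. Going from the gas phase to the SMD (solvation model based on density) continuum model of acetonitrile at B3LYP-D3(BJ)/def2-SVP, in electronic energy, moves the barrier, counted from the reactant at its lowest located minimum, by 0.5 kcal/mol: the two values count as about the same. Now we come to the height of the climb itself. The barrier in free energy (harmonic, 1 M) above the minimum at the reactant end of the path in the gas phase, always with the saddle point and the minima on both sides as optimised at B3LYP-D3(BJ)/def2-SVP, comes to 21.7 kcal/mol at B3LYP-D3(BJ)/def2-SVP, 24.9 kcal/mol at B3LYP/6-31G(d), 23.0 kcal/mol at M06-2X/6-31G(d), 25.3 kcal/mol at ωB97X-D/def2-SVP and 18.8 kcal/mol at PBE0-D3(BJ)/def2-SVP. The blind forecast of 27.0 kcal/mol for the barrier in free energy (harmonic, 1 M) above the minimum at the reactant end of the path at PBE0-D3(BJ)/def2-SVP//B3LYP-D3(BJ)/def2-SVP in the gas phase came out 8.2 kcal/mol too high. For steps of this kind the more reliable ωB97M-V/def2-TZVP puts the reaction energy about 6 kcal/mol higher than PBE0-D3(BJ)/def2-SVP does, which would make it about -34 kcal/mol in free energy for this step. For steps of this kind ωB97M-V/def2-TZVP puts the barrier about 3 kcal/mol higher than M06-2X/6-31G(d) does.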